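`C[n:2]1[n:8][c:6](-c2ccc(C#N)cc2)[o:4][c:3]1=O`

Two bonds have to break, C6-O4 and N2-C3, and none has to be made between atoms that start apart: `C[n:2]1[n:8][c:6](-c2ccc(C#N)cc2)[o:4][c:3]1=O>>C[N-:2][N+:8]#[C:6]c1ccc(C#N)cc1.O=[C:3]=[O:4]`.

As drawn, from left to right, this step is a loss of carbon dioxide from a 1,3,4-oxadiazol-2(3H)-one to a nitrile imine.

What does the reactant hold at the reacting atoms? `C[n:2]1[n:8][c:6](-c2ccc(C#N)cc2)[o:4][c:3]1=O` is a five-membered ring running N2, N8, C6, O4, C3 and back to N2. N2 carries the methyl group and is bonded to N8 and C3. C3 is a carbonyl carbon: it bears an oxygen outside the ring and is bonded to O4 and N2 within it. O4 bridges C3 and C6. C6 carries a phenyl ring with a cyano group para to C6. Drawn with its ring bonds localised, the ring has a double bond between C6 and N8.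

What do the two breaks do to the ring? C6-O4 and N2-C3 share no atom. O4 and C3 lie between them on one side of the ring, and N2, N8 and C6 on the other. Cutting both bonds opens the ring at two places, so it falls into two pieces: one of C3, O4 and the carbonyl oxygen, the other a chain of N2, N8 and C6.

What is new in each product? In `O=[C:3]=[O:4]`, C3-O4 rises to a double bond, and C3 now bears two double bonds to oxygen. In `C[N-:2][N+:8]#[C:6]c1ccc(C#N)cc1`, C6-N8 rises to a triple bond, N8 bears a positive formal charge, and N2, with its methyl group, bears a negative one.

Counted from the reactant at its lowest located minimum: electronic energies, gas phase, geometries from B3LYP-D3(BJ)/def2-SVP throughout.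

+0.1 kcal/mol: by so much this step's barrier moves from B3LYP/def2-SVP, 55.6 kcal/mol, to B3LYP-D3(BJ)/def2-SVP, 55.7 kcal/mol.

Eight of ten of the 54 steps of its class computed alike show a move between -0.1 kcal/mol and +0.2 kcal/mol, with a median of +0.1 kcal/mol: this step lies inside that span.

The class's median move, +0.1 kcal/mol, is small: what counts on a next step of this class computed alike is the allowance: the barrier at B3LYP/def2-SVP with the median added came within 0.2 kcal/mol of the barrier at B3LYP-D3(BJ)/def2-SVP in eight of ten or more of these steps.

For this step the sum is 55.7 kcal/mol and the barrier at B3LYP-D3(BJ)/def2-SVP 55.7 kcal/mol: 0.0 kcal/mol apart, within the allowance; taken as it is, the barrier at B3LYP/def2-SVP misses that at B3LYP-D3(BJ)/def2-SVP by 0.1 kcal/mol; this step is one of the 54 steps counted.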